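Look first at what sits around the reacting atoms. In the carbodiimide `c1cc([N:3]=[C:10]=[N:1]c2ccoc2)co1`, C10 stands between N3 and N1, double-bonded to each, and it carries no other group. N3 and N1 each bear a furan ring, attached through a ring carbon that is one atom removed from the ring oxygen. In the partner, the carboxylic acid `C[C:2](=[O:5])[OH:4]`, C2 carries a methyl group, a double bond to O5 and a single bond to O4, and O4 holds H4. On the other side stands one molecule, `C[C:2]([O:5]/[C:10]([NH:3]c1ccoc1)=[N:1]\c1ccoc1)=[O:4]`, with all the atoms of both reactants.

As drawn, from left to right, this step is an addition of a carboxylic acid to a carbodiimide over a ring of six, giving the O-acylisourea.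

Two bonds are new on the product side: C10-O5, which joins the acid to the central carbon of the carbodiimide, and N3-H4. One bond is gone: O4-H4. H4 passes from O4 to N3, and N3 now carries the former H4, its furan ring and C10, all by single bonds. The oxygen that makes the new link to C10 is O5, the one drawn double to C2 in the acid, and the oxygen that held H4 ends up as the carbonyl oxygen of the product. O5-C2 drops to a single bond, and C2-O4 rises to a double bond. N3-C10 drops to a single bond. In the product, C10 is bonded to O5 and N3 by single bonds and to N1 by a double bond.

By reaction energy is meant the difference between the separate, relaxed molecules of the two sides; all energies are electronic energies in the gas phase; the two levels differ in how the energy is computed, not in the structures: the geometries are those of B3LYP-D3(BJ)/def2-SVP. At B3LYP-D3(BJ)/def2-SVP this step's reaction energy is -21.6 kcal/mol; at B3LYP-D3(BJ)/def2-TZVP it is -14.3 kcal/mol: the reaction energy shifts by +7.3 kcal/mol. Over 49 counted steps of this class, the same change of level shifts the reaction energy by +6.5 kcal/mol in the median, by +6.1 kcal/mol to +7.3 kcal/mol in eight of ten; this step, one of those counted, lies at the upper end of that span. As to a further step of the class, add 6.5 kcal/mol to its reaction energy at B3LYP-D3(BJ)/def2-SVP to estimate the one at B3LYP-D3(BJ)/def2-TZVP; 0.8 kcal/mol is the margin (how far that span reaches from its median); the margin is on the shift between the two levels alone, not on how accurate either level is. Applied to this step, the rule turns -21.6 kcal/mol into -15.1 kcal/mol (plus 6.5 kcal/mol), where B3LYP-D3(BJ)/def2-TZVP gives -14.3 kcal/mol, 0.8 kcal/mol away, inside the margin.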